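`Clc1ccc(/[CH:8]=[S+:1]/[O-:9])cc1.OC[C:7]#[CH:5]`

Two bonds have to be made, C8-C5 and O9-C7, and the drawing shows which atoms they join: `Clc1ccc(/[CH:8]=[S+:1]/[O-:9])cc1.OC[C:7]#[CH:5]>>OC[C:7]1=[CH:5][C@H:8](c2ccc(Cl)cc2)[S:1][O:9]1`. As drawn, from left to right, this step is a 1,3-dipolar cycloaddition of a sulfine (a thiocarbonyl oxide) to an alkyne.

The molecule on the left is the sulfine. Its carbon, C8, carries one hydrogen and a benzene ring with a chlorine para to C8. C8 is double-bonded to S1, and S1 is joined to O9 by a single bond. The drawing puts a formal plus charge on S1 and a formal minus charge on O9, and it gives the C8-S1 double bond a defined geometry. The second molecule is propargyl alcohol. Its triple bond runs between C5 and C7: C5 is the terminal carbon and carries one hydrogen, while C7 carries the hydroxymethyl group. The hydroxyl group and the chlorine stand away from the labelled atoms and keep their bonds as drawn.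

The pairing in the drawing joins the carbon end of the sulfine, C8, to the terminal alkyne carbon C5, and the oxygen end, O9, to the alkyne carbon C7 with the hydroxymethyl group. No bond breaks outright. C8-S1 drops to a single bond. C5-C7 goes from a triple bond to a double bond. O9-S1 is drawn as a single bond on both sides of the arrow.

What is new in the product is a five-membered ring of C7, C5, C8, S1 and O9, with no formal charges left on it. C8 now bears its hydrogen, the chlorinated benzene ring, S1 and C5, and it is drawn as a stereocentre of one configuration. C7 bears O9 and the hydroxymethyl group.

B3LYP-D3(BJ)/def2-SVP, gas phase, for energies, geometries and harmonic frequencies alike; in this class two molecules meet at the saddle point, and both barriers count from the separated molecules. Vibrations keep half a quantum each even at absolute zero: the zero-point energy; its change on the way to the saddle point goes into the barrier. 2.4 kcal/mol in electronic energy, 3.8 kcal/mol with zero-point energy: a correction of +1.4 kcal/mol. In the 615 reactions counted for this class the median correction is +1.0 kcal/mol, four in five from +0.7 kcal/mol to +1.3 kcal/mol. A margin of 0.3 kcal/mol around the electronic barrier plus 1.0 kcal/mol took in at least four in five of these reactions: keep it for a further reaction. For this reaction the sum is 3.4 kcal/mol, the computed barrier 3.8 kcal/mol: a gap of 0.4 kcal/mol, outside the margin. A basis as small as def2-SVP describes oxidised sulfur poorly. B3LYP-D3(BJ)/def2-SVP puts this step's electronic barrier too low: on the same geometries ωB97M-V/def2-TZVP gives 13.4 kcal/mol.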